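What does each molecule in this step look like, and which bonds does the step make and break?

Let us begin with the groups that sit on the reacting atoms in the step as drawn: `C[S@:8]([CH2:9][CH3:4])=[N:5]S(=O)(=O)c1ccccc1>>[CH2:4]=[CH2:9].C[S:8][NH:5]S(=O)(=O)c1ccccc1`.

The step drawn here, read from left to right, is a syn elimination of a sulfilimine over five centres, the nitrogen taking the beta hydrogen, giving an alkene and a sulfenamide.

On the left stands a single molecule, the sulfilimine. Its sulfur, S8, carries a methyl group and an ethyl group and is drawn with a double bond to N5. The ethyl group is attached through its methylene carbon, C9, and its outer carbon, C4, is a methyl carbon that bears H4 among its three hydrogens. N5 has no hydrogen on this side; its other partner is the sulfur of a benzenesulfonyl group. On the right stand two separate molecules. One is ethylene, made of C4 and C9, with two hydrogens on each carbon. The other is the sulfenamide, in which S8 carries the methyl group and a single bond to N5, while N5 bears the former H4 and the benzenesulfonyl group. One bond is new on the product side: H4-N5 forms. Two bonds are gone: H4-C4 breaks, and C9-S8 breaks. C4-C9 rises to a double bond.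

By reaction energy is meant the difference between the separate, relaxed molecules of the two sides; electronic energies in the gas phase are used throughout; the geometries come from B3LYP-D3(BJ)/def2-SVP and stay the same at both levels.

This step's reaction energy is -5.8 kcal/mol at B3LYP/def2-SVP and 0.3 kcal/mol at B3LYP-D3(BJ)/def2-SVP, a shift of +6.1 kcal/mol; the reaction energy's sign turns between the two levels.

In this class, with 39 steps counted, the shift has its median at +6.6 kcal/mol; +5.8 kcal/mol to +9.8 kcal/mol holds eight of ten; among those counted, this step lies inside that span.

Given a further step of the class, its reaction energy at B3LYP/def2-SVP plus 6.6 kcal/mol stands for the one at B3LYP-D3(BJ)/def2-SVP, with a margin of 3.2 kcal/mol, that span's farthest reach from its median; the margin tells how well the one level can stand in for the other in this class, not how accurate either is.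

This step by the rule: -5.8 kcal/mol plus 6.6 kcal/mol comes to 0.8 kcal/mol, where B3LYP-D3(BJ)/def2-SVP gives 0.3 kcal/mol, 0.5 kcal/mol away, inside the margin.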